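`C[BH-:7](C)[N+:5](c1ccco1)=[C:4](C)C`

Groups first: B7 carries two methyl groups and H7, N5 carries a furan ring through the ring carbon next to the ring oxygen, and C4 carries two methyl groups of its own. The step as drawn: `C[BH-:7](C)[N+:5](c1ccco1)=[C:4](C)C>>C[B:7](C)[N:5](c1ccco1)[CH:4](C)C`. The step drawn here, read from left to right, is a hydride shift from boron to carbon in the Lewis adduct of a borane and an imine. The step starts from the Lewis adduct of the borane and the imine, and the B-N bond stays; the saddle point and the path are computed here for that adduct alone, in the gas phase.

The left side is one molecule, with a formal negative charge on B7 and a formal positive charge on N5. N5 is double-bonded to C4 there. B7 has four neighbours on this side: its two methyl carbons, H7 and N5. C4 has three: N5 and its two methyl carbons. The right side is also one molecule, an aminoborane, and it carries zero formal charge on B7 and on N5. New on the product side is H7-C4. Gone from it is B7-H7, as H7 passes from B7 to C4. C4-N5 drops to a single bond. In the product, C4 has four neighbours: the former H7, N5 and the two methyl carbons, which makes it the central carbon of an isopropyl group on N5. B7 has three neighbours, its two methyl carbons and N5. N5 also has three: B7, C4 and the furan ring carbon.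

The two levels differ in how the energy is computed, not in the structures: the geometries are those of B3LYP-D3(BJ)/def2-SVP; by reaction energy is meant the difference between the reactant and the product, each at its lowest located minimum; the comparison is of electronic energies in the gas phase. This step's reaction energy reads -35.5 kcal/mol at B3LYP-D3(BJ)/def2-SVP and -34.2 kcal/mol at B3LYP-D3(BJ)/def2-TZVP, a shift of +1.3 kcal/mol. For this class (90 counted steps), the median shift is +1.3 kcal/mol and eight of ten fall between +0.9 kcal/mol and +1.6 kcal/mol; this step is among those counted and lies inside that span. Given a further step of the class, the estimate of the reaction energy at B3LYP-D3(BJ)/def2-TZVP is the value at B3LYP-D3(BJ)/def2-SVP plus 1.3 kcal/mol; 0.4 kcal/mol is the margin, that span's farthest reach from its median; that margin is on the change of level alone. On this step -35.5 kcal/mol plus 1.3 kcal/mol gives -34.2 kcal/mol, which is the value computed at B3LYP-D3(BJ)/def2-TZVP to the tenth.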